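The step is drawn as `C[C:11]1=[CH:7][CH2:1][CH:10]=[C:6](c2ncco2)[CH2:8]1>>C[c:11]1[cH:7][cH:1][cH:10][c:6](-c2ncco2)[cH:8]1.[H][H]`. The two hydrogens that leave, H8 and H1, stand on the two saturated ring carbons, C8 and C1. C8 lies between C11, which carries the methyl group, and C6, which carries the oxazolyl group. C1 lies between C7 and C10, and each of these bears a hydrogen and no other group. Neither substituent sits on a carbon that loses hydrogen. The bonds C8-H8 and C1-H1 break, and H1-H8 forms. The step drawn here, read from left to right, is a loss of dihydrogen from a cyclohexa-1,4-diene to an arene.

The forecaster pictured one transition state with H8 and H1 both partly transferred. It reasoned that C8-H8 and C1-H1 would have to stretch a long way before the ring felt any gain. It judged such a transition state to be tight and demanding. The forecaster reasoned that the methyl and oxazolyl groups could stabilize no developing radical or charge at C1 or C8 from their places in the ring, which is mistaken for C1: a radical or charge there would spread onto C11 and C6, the carbons that carry these groups. For the overall balance, the forecaster reasoned that the gain from forming the arene should nearly cancel the cost of trading C8-H8 and C1-H1 for the single bond H1-H8. It expected the electronic energy change to end slightly uphill.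

Unless something else is named, barriers are counted from the reactant at its lowest located minimum and given in electronic energy, in the gas phase, at ωB97M-V/def2-TZVP//B3LYP-D3(BJ)/def2-SVP. For the height of the climb, the calculation arrives at a 51.0 kcal/mol barrier at ωB97M-V/def2-TZVP//B3LYP-D3(BJ)/def2-SVP in the gas phase, in electronic energy, above the reactant at its lowest located minimum. The blind forecast of 46.0 kcal/mol for the barrier in electronic energy above the reactant at its lowest located minimum at ωB97M-V/def2-TZVP//B3LYP-D3(BJ)/def2-SVP in the gas phase proved 5.0 kcal/mol too low.

The same saddle point carries further numbers. Keeping the structures of the saddle point and of the minima on both sides as B3LYP-D3(BJ)/def2-SVP gave them, the barrier in electronic energy above the reactant at its lowest located minimum in the gas phase is 47.3 kcal/mol at B3LYP-D3(BJ)/def2-SVP, 47.6 kcal/mol at B3LYP-D3(BJ)/def2-TZVP, 51.8 kcal/mol at M06-2X/6-311+G(d,p), 53.3 kcal/mol at M06-2X/6-31G(d) and 51.0 kcal/mol at ωB97M-V/def2-TZVP. Each of these can be read against the level that supplied the geometries. Set against B3LYP-D3(BJ)/def2-SVP, B3LYP-D3(BJ)/def2-TZVP//B3LYP-D3(BJ)/def2-SVP moves the barrier, counted from the reactant at its lowest located minimum, by 0.3 kcal/mol: the two values count as about the same; both barriers are in electronic energy in the gas phase. Two further comparisons use the same reference. Set against B3LYP-D3(BJ)/def2-SVP, M06-2X/6-311+G(d,p)//B3LYP-D3(BJ)/def2-SVP raises the barrier, counted from the reactant at its lowest located minimum, by 4.5 kcal/mol; both barriers are in electronic energy in the gas phase. Set against B3LYP-D3(BJ)/def2-SVP, M06-2X/6-31G(d)//B3LYP-D3(BJ)/def2-SVP raises the barrier, counted from the reactant at its lowest located minimum, by 6.0 kcal/mol; both barriers are in electronic energy in the gas phase.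

Where does the step lead? The path ends with a 2.3 kcal/mol reaction energy at ωB97M-V/def2-TZVP//B3LYP-D3(BJ)/def2-SVP in the gas phase, in electronic energy, between the minima at the two ends of the path. The geometry's own level gives a -0.4 kcal/mol reaction energy at B3LYP-D3(BJ)/def2-SVP in the gas phase, in electronic energy, between the minima at the two ends of the path. The step also carries a 3.5 kcal/mol reaction energy at ωB97M-V/def2-TZVP//B3LYP-D3(BJ)/def2-SVP in the gas phase, in electronic energy, between the separate, relaxed molecules of the two sides. The blind forecast of 2.0 kcal/mol for the reaction energy in electronic energy between the separate, relaxed molecules of the two sides at ωB97M-V/def2-TZVP//B3LYP-D3(BJ)/def2-SVP in the gas phase proved 1.5 kcal/mol too low, which counts as a hit.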